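`C=CC[N:5]=[N+:4]=[N-:1].FC(F)C[C:2]#[CH:3]`

We have two bonds to make, N5-C2 and N1-C3, and none to break, in the reaction we put on the board: `C=CC[N:5]=[N+:4]=[N-:1].FC(F)C[C:2]#[CH:3]>>C=CC[n:5]1[n:4][n:1][cH:3][c:2]1CC(F)F`. As drawn, from left to right, this step is a 1,3-dipolar cycloaddition of an azide to an alkyne. Let us read the left side slowly. In `C=CC[N:5]=[N+:4]=[N-:1]` the three nitrogens run in a chain, N5, N4, N1, with a formal plus charge on N4 and a formal minus charge on N1. The carbon chain with the terminal double bond stands on N5. In `[CH:3]#[C:2]CC(F)F` the triple bond joins C2 and C3. C3 carries the hydrogen, and C2 carries the methylene group that leads on to the carbon with two fluorines.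

Now the right side. The product `C=CC[n:5]1[n:4][n:1][cH:3][c:2]1CC(F)F` holds a five-membered ring. Its members, going round, are N5, N4, N1, C3 and C2. N5, with its carbon chain, is bonded to C2, with its fluorinated chain, and N1 is bonded to C3, the carbon that keeps its hydrogen. C2-C3 is drawn triple on the left and stands inside the ring on the right, and N5-N4 and N4-N1 stand inside the ring as well.

We now walk the path from the two partners toward that ring, taking the questions as they come. Where along the path does the transition state lie? The transition state is reached at 30% of the stretch of the path in which the bonds change. We also want to talk about bonds in numbers, and the bond orders are of Wiberg's kind, in the IAO basis. How far have the two new bonds come at the transition state? The two forming bonds have made 22% of their change in bond order at the transition state, on average: by that measure (under 40% early, over 60% late) it is early; where it lies on the way, in per cent of the stretch, is another measure.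

Now we need an energy scale, and what follows is electronic energy at B3LYP-D3(BJ)/def2-SVP in the gas phase, with each barrier counted from the complex of the two partners, wherever nothing else is named. How high is the transition state? The calculation puts it at a barrier of 17.2 kcal/mol above the complex of the two partners, in electronic energy at B3LYP-D3(BJ)/def2-SVP in the gas phase. Beside it we write a barrier of 21.4 kcal/mol above the complex of the two partners, in electronic energy at ωB97M-V/def2-TZVP//B3LYP-D3(BJ)/def2-SVP in the gas phase. The path runs in one stage.

We walk on along the path with our eyes on N1 and N5, the two nitrogens that take up new partners. How far do these nitrogens stand from C3 and C2 further on? At 50% of the stretch of the path in which the bonds change, the electronic energy at B3LYP-D3(BJ)/def2-SVP in the gas phase is 9.7 kcal/mol above the complex of the two partners, with N5-C2 at 2.01 Å (bond order 0.53), N1-C3 at 1.91 Å (0.63). We look once more at N5-C2 and N1-C3. At 98% of that stretch the energy is -60.4 kcal/mol, with N5-C2 at 1.48 Å (bond order 1.15), N1-C3 at 1.41 Å (1.28). The point at 98% of that stretch is not the path's end: its energy stands 11.6 kcal/mol above the minimum at the product end of the path. The calculation gives a -72.0 kcal/mol reaction energy between the minima at the two ends of the path, in electronic energy at B3LYP-D3(BJ)/def2-SVP in the gas phase.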